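In `[CH:3]#[N+:2][CH2-:5].COC[CH:7]=[CH2:4]>>COC[C@H:7]1[CH:3]=[N:2][CH2:5][CH2:4]1`, C7 carries a methoxymethyl group and one hydrogen, and C4 next to it is a terminal methylene end. The step drawn here, read from left to right, is a 1,3-dipolar cycloaddition of a nitrile ylide to an alkene. The ylide `[CH:3]#[N+:2][CH2-:5]` is a chain of three heavy atoms: C3 bears one hydrogen and a triple bond to N2, which carries the formal positive charge, and C5 is a methylene end with the formal negative charge. Its partner `[CH2:4]=[CH:7]COC` is an allyl methyl ether whose double bond joins C7 and C4. Two bonds form, C3-C7 and C5-C4, and C7-C4 drops to a single bond. New in `COC[C@H:7]1[CH:3]=[N:2][CH2:5][CH2:4]1` is a neutral five-membered ring, in which C3 now has a double bond to N2 and C7 is a stereocentre. Gas phase, electronic energies, barriers from the separated molecules; the geometries come from B3LYP-D3(BJ)/def2-SVP. At B3LYP/def2-SVP this step's barrier is 10.4 kcal/mol, at B3LYP-D3(BJ)/def2-SVP 4.3 kcal/mol: a move by -6.1 kcal/mol. That move has a median of -7.1 kcal/mol in its class (105 steps computed alike) and runs from -8.1 kcal/mol to -6.3 kcal/mol in eight of ten: this step lies over the upper end of that span. For a next step of this class computed alike, add the class's median to its barrier at B3LYP/def2-SVP and allow 1.0 kcal/mol either way for the barrier at B3LYP-D3(BJ)/def2-SVP: of the steps counted, eight of ten or more bear that out. If nothing is added, this step's barrier at B3LYP/def2-SVP is 6.1 kcal/mol off the one at B3LYP-D3(BJ)/def2-SVP; the sum with the median, 3.3 kcal/mol, is 1.0 kcal/mol off, within the allowance; the allowance is the greater distance from the median to an end of the span, so a step past the end nearer the median may still lie within it. This step is itself among the 105 steps counted.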